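I start from the drawing, `C[C:7](=[O:2])/[CH:9]=[CH:5]/Cl.c1coc([CH:1]=[CH2:6])c1>>C[C:7]1=[CH:9][C@H:5](Cl)[C@H:1](c2ccco2)[CH2:6][O:2]1`, and from the bonds: C5-C1 and O2-C6 have to be made. No bond has to break outright. C7-O2 drops to a single bond, C5-C9 drops to a single bond, C1-C6 drops to a single bond, and C9-C7 rises to a double bond. C5 carries the chlorine. C1 carries the furan ring. C6 is the methylene end of the vinyl group, and O2 is the carbonyl oxygen. C5-C1 and O2-C6 close a ring of six atoms: O2, C7, C9, C5, C1, C6.

The step drawn here, read from left to right, is a hetero-Diels-Alder reaction of a heterodiene with an alkene.

The transition state of this step is endo. I fix on that one saddle point. What do I mean by its barrier? Which kind of energy do I quote? From which zero do I count? I take these questions in turn.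

I need a convention before any number. What follows is electronic energy at ωB97M-V/def2-TZVP on geometries from B3LYP-D3(BJ)/def2-SVP in the gas phase, with each barrier counted from the separated molecules, wherever nothing else is named. For this saddle point the calculation gives a 24.9 kcal/mol barrier at ωB97M-V/def2-TZVP//B3LYP-D3(BJ)/def2-SVP in the gas phase, in electronic energy, above the separated molecules.

Now I walk through the kinds of energy. Zero-point energy is the vibrational energy that a molecule keeps even at absolute zero. With that term in, I get a 26.6 kcal/mol barrier at ωB97M-V/def2-TZVP//B3LYP-D3(BJ)/def2-SVP in the gas phase, in electronic energy with zero-point energy, above the separated molecules. Next I take enthalpy and reach a 25.7 kcal/mol barrier at ωB97M-V/def2-TZVP//B3LYP-D3(BJ)/def2-SVP in the gas phase, in enthalpy, above the separated molecules. Free energy comes next, and I get a 40.3 kcal/mol barrier at ωB97M-V/def2-TZVP//B3LYP-D3(BJ)/def2-SVP in the gas phase, in free energy (harmonic, 1 atm), above the separated molecules. Now I switch the treatment of the low modes, and I have a 41.0 kcal/mol barrier at ωB97M-V/def2-TZVP//B3LYP-D3(BJ)/def2-SVP in the gas phase, in free energy (low modes after Grimme, 1 atm), above the separated molecules. Then I switch the standard state, which gives a 39.1 kcal/mol barrier at ωB97M-V/def2-TZVP//B3LYP-D3(BJ)/def2-SVP in the gas phase, in free energy (low modes after Grimme, 1 M), above the separated molecules. With harmonic modes at that standard state I have a 38.4 kcal/mol barrier at ωB97M-V/def2-TZVP//B3LYP-D3(BJ)/def2-SVP in the gas phase, in free energy (harmonic, 1 M), above the separated molecules.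

One question is left: where does the count start? Up to now I have counted from the separated molecules. The two partners also form a complex, and that is a zero of its own. From there the calculation has a 30.5 kcal/mol barrier at ωB97M-V/def2-TZVP//B3LYP-D3(BJ)/def2-SVP in the gas phase, in electronic energy, above the complex of the two partners.

The gap between the two zeros has a number of its own. Counted from the complex of the two partners the barrier in electronic energy at B3LYP-D3(BJ)/def2-SVP in the gas phase is 7.7 kcal/mol higher than counted from the separated molecules. Keep basis-set superposition in mind: with a double-zeta basis, partners that sit close use each other's basis functions, so the complex and the saddle point both come out a few kcal/mol too low relative to the separated molecules.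

Where does the step lead? The step has a reaction energy of -16.9 kcal/mol at B3LYP-D3(BJ)/def2-SVP in the gas phase, in electronic energy, between the minima at the two ends of the path. It also has a reaction energy of -20.1 kcal/mol at ωB97M-V/def2-TZVP//B3LYP-D3(BJ)/def2-SVP in the gas phase, in electronic energy, between the minima at the two ends of the path.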